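Two bonds have to be made in `CO[CH:4]=[C:3]=O.CC(C)[CH:2]=[C:8]=O>>CO[C@H:4]1[C:3](=O)[C@H:2](C(C)C)[C:8]1=O`: C4-C8 and C3-C2. The step drawn here, read from left to right, is a [2+2] cycloaddition of two ketenes to a cyclobutane-1,3-dione.

What are the two molecules? `CO[CH:4]=[C:3]=O` is methoxyketene. Its C4 bears one hydrogen and the methoxy group and stands double-bonded to C3, and C3 carries the ketene oxygen. `CC(C)[CH:2]=[C:8]=O` is isopropylketene. Its C2 bears one hydrogen and the isopropyl group and stands double-bonded to C8, and C8 carries the ketene oxygen.

Which end of each molecule meets which? Each of the two new bonds runs from the substituted carbon of one ketene to the oxygen-bearing carbon of the other.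

What becomes of the old double bonds? C4-C3 drops to a single bond, and C2-C8 drops to a single bond.

What does the product look like? `CO[C@H:4]1[C:3](=O)[C@H:2](C(C)C)[C:8]1=O` has a four-membered ring of carbon atoms in the order C4, C3, C2, C8. C3 and C8 stand opposite each other in it, each a ketone carbon, and C4 and C2 are drawn with a defined configuration.

Every structure stays as optimised in the gas phase; a solvent model changes the energy alone; the barriers told here are electronic energies, all at B3LYP-D3(BJ)/def2-SVP; the zero of every barrier is the separated molecules. For this step a barrier of 12.2 kcal/mol in the gas phase stands beside one of 10.3 kcal/mol in a conductor-like polarizable continuum model of toluene, a shift of -1.9 kcal/mol with the change of medium. Looking at all 51 counted steps of this class, the shift of the barrier has -2.5 kcal/mol as its median and -3.5 kcal/mol to -1.7 kcal/mol as the span of eight in ten; this step, itself not counted, lies within that span. With a further step of the class in view, the estimate of the barrier in the conductor-like model of toluene is the value in the gas phase less 2.5 kcal/mol, in most cases within 1.0 kcal/mol (so far does the span reach from its median); the margin speaks of the shift alone and leaves open whether the continuum model is right. Carried out on this step, the rule gives 12.2 kcal/mol less 2.5 kcal/mol, that is 9.7 kcal/mol, and the calculation in the conductor-like model of toluene has 10.3 kcal/mol; the gap, 0.6 kcal/mol, lies inside the margin; without the 2.5 kcal/mol of the rule the gap is 1.9 kcal/mol.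

How often such an estimate holds was counted on some computed cases of the class; for further cases it may hold less often.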